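Which bonds have to be made and broken in `[CH2:5]=[S+:8][O-:6].O=C(C(F)(F)F)[C:4]1=[CH:2]CCC1>>O=C(C(F)(F)F)[C@@:4]12CCC[C@@H:2]1[O:6][S:8][CH2:5]2`?

Two bonds have to be made, C5-C4 and O6-C2, and the double bonds C4-C2 and C5-S8 each drop to a single bond. As drawn, from left to right, this step is a 1,3-dipolar cycloaddition of a sulfine (a thiocarbonyl oxide) to an alkene. The group on the reacting carbon of the ring sits under the dipole's middle atom, and the ring that holds the reacting double bond points away from that atom.

Take the left side one molecule at a time. The sulfine is a chain of three atoms: C5 is a methylene end with two hydrogens, S8 in the middle carries the formal positive charge, and O6 at the other end carries the formal negative charge. Its partner is a ring of five carbons that holds the double bond between C4 and C2. C2 bears one hydrogen. C4 bears a carbonyl group whose carbon carries a trifluoromethyl group.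

On the right stands one neutral molecule made of two five-membered rings that share C4-C2. The new ring runs C4, C5, S8, O6, C2, with sulfur and oxygen as neighbours. C4 is now bonded to four carbons, the carbonyl carbon among them. C2 bears O6, one hydrogen and two carbons. S8 and O6 are drawn without charges, and C4 and C2 are drawn as stereocentres.

The geometries come from B3LYP-D3(BJ)/def2-SVP and stay the same at both levels; all energies are electronic energies in the gas phase; a reaction energy is the difference between the separate, relaxed molecules of the two sides. At B3LYP/def2-SVP this step's reaction energy is -33.3 kcal/mol; at B3LYP-D3(BJ)/def2-SVP it is -42.6 kcal/mol: a shift of -9.3 kcal/mol. In this class, with 512 steps counted, shifts run from -11.6 kcal/mol to -7.4 kcal/mol in eight cases of ten, with a median of -9.6 kcal/mol; this step is not among those counted; it lies inside that span. Given a further step of the class, the class's rule gives its reaction energy at B3LYP-D3(BJ)/def2-SVP as the one at B3LYP/def2-SVP less 9.6 kcal/mol; the margin is 2.2 kcal/mol, as far as that span reaches from the median; it is the shift's spread that the margin measures: how near either level comes to the true value is another matter. Worked on this step, -33.3 kcal/mol less 9.6 kcal/mol makes -42.9 kcal/mol; the calculation at B3LYP-D3(BJ)/def2-SVP has -42.6 kcal/mol; 0.3 kcal/mol apart, inside the margin. The def2-SVP basis is too small for the bonds of oxidised sulfur. This step's reaction energy is better taken from ωB97M-V/def2-TZVP, which on the same geometries gives -33.9 kcal/mol.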